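The reaction `[H]/N=C(\N)[N:4]([C:9](C)=O)[CH:3]=[CH2:2]>>[H]/N=C(N)/[N:4]=[CH:3]/[CH2:2][C:9](C)=O` has a bond to make and a bond to break: C2-C9 forms and C9-N4 breaks. A class here gathers steps in which the same bonds change; in this step a carbon-carbon bond forms, a carbon-nitrogen bond breaks, a carbon-nitrogen single bond becomes a double bond and a carbon-carbon double bond becomes a single bond; its fellow members are steps that start from one molecule, from two public data sets, recomputed here. For the class it counts which bonds change and which of them share an atom, nothing else in the molecule; no member has more than 10 non-hydrogen atoms. The reactant is a guanidine with one imine nitrogen bearing a hydrogen, one amino nitrogen and one substituted nitrogen, N4. N4 bears no hydrogen: its three neighbours are the central guanidine carbon, the carbonyl carbon C9 of an acetyl group and the vinyl carbon C3. C9 carries a methyl group and a carbonyl oxygen besides N4. C3 carries one hydrogen and is doubly bonded to C2, a terminal methylene carbon with two hydrogens. C2 and C9 are joined in the reactant only through C3 and N4. The new bond joins the methylene end to the carbonyl carbon, and the acetyl group is lost from the nitrogen. C3-N4 rises to a double bond, and C2-C3 drops to a single bond. At the saddle point the reacting atoms C2, C3, N4 and C9 form a ring of four atoms. New in the product are a ketone, whose carbonyl carbon C9 is bonded to C2, and an imine at N4, which now has two neighbours, with C3 as its doubly bonded partner.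

One level throughout, B3LYP-D3(BJ)/def2-SVP, geometries and harmonic frequencies included; 298.15 K, an ideal gas at 1 atm; in this class one molecule passes through the saddle point; each barrier is taken from the minimum at the reactant end of the path. To the electronic barrier are added the changes in zero-point energy and thermal enthalpy and the entropy term, which is minus the temperature times the change in entropy. In electronic energy the barrier is 48.2 kcal/mol, in free energy 47.3 kcal/mol: this step's correction comes to -0.9 kcal/mol. In the 194 steps counted for this class the median correction is -1.7 kcal/mol, four in five from -3.4 kcal/mol to -0.6 kcal/mol; this step's correction lies inside that range. An estimate for a further step of the class: its electronic barrier with 1.7 kcal/mol taken off, give or take 1.7 kcal/mol; at least four counted steps in five bear that out. Applied here the rule yields 46.5 kcal/mol, the calculation 47.3 kcal/mol; that leaves 0.8 kcal/mol, which is inside the margin.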